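Let us begin with what the forecaster had in front of it: the structures, the bonds that change, the level, the medium and the question asked. It had no number from the calculation, and you have none yet either. Here is the drawing it saw: `FC(F)(F)[C@H:2]([C@H:8](c1ccccc1)[CH:1]=[CH2:7])[CH:6]=[CH2:9]>>FC(F)(F)/[CH:2]=[CH:6]/[CH2:9][CH2:7]/[CH:1]=[CH:8]\c1ccccc1`.

The step drawn here, read from left to right, is a Cope rearrangement.

Read the left side with me. C2 carries the trifluoromethyl group, C8 carries the phenyl ring, and these two carbons are joined by a single bond. C8 also holds C1, which is double-bonded to the methylene end C7. C2 also holds C6, which is double-bonded to the methylene end C9. What must change? C7-C9 forms and C8-C2 breaks. C1-C8 rises to a double bond and C2-C6 rises to a double bond, while C7-C1 drops to a single bond and C6-C9 drops to a single bond. Walk from C7 through C1, C8, C2 and C6 to C9, and you have gone round the ring of six reacting atoms.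

What would someone make of this with only the structures to go on? The forecaster reasoned that the phenyl ring on C8 should stabilise the partial allyl-radical character expected on that half of the ring as C8-C2 would loosen. The forecaster concluded that the barrier should lie below that of the unsubstituted diene. It also expected a looser transition state, with both partial bonds a little long. The forecaster expected C7-C9 to stand longer than C8-C2 at the saddle point, since it thought C8-C2 still closer to intact. The forecaster reasoned that the cyclic, symmetric nature of the process should keep the transition state midway along the path.

Now you can put numbers beside all that. For what comes next, unless the sentence names something else, read every energy as enthalpy at ωB97M-V/def2-TZVP on geometries from B3LYP-D3(BJ)/def2-SVP in the gas phase and every barrier as measured from the minimum at the reactant end of the path.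

How does the step stand overall? The calculation assigns it a -3.9 kcal/mol reaction energy in enthalpy between the minima at the two ends of the path at ωB97M-V/def2-TZVP//B3LYP-D3(BJ)/def2-SVP in the gas phase. And how high is the pass? The climb comes out as a 36.5 kcal/mol barrier in enthalpy above the minimum at the reactant end of the path at ωB97M-V/def2-TZVP//B3LYP-D3(BJ)/def2-SVP in the gas phase. The blind forecast of 28.5 kcal/mol for the barrier in enthalpy above the minimum at the reactant end of the path at ωB97M-V/def2-TZVP//B3LYP-D3(BJ)/def2-SVP in the gas phase turned out 8.0 kcal/mol too low.

What does the top of that climb look like? The saddle point carries a single imaginary frequency of 440i cm-1, and the path runs in one stage. In the optimised structure the reacting atoms form a ring of six in a chair, lying roughly as in the chair form of cyclohexane, not as in its boat form.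

Take the bond that forms. You find a C7-C9 distance of 1.55 Å at the product end of the path and a C7-C9 distance of 2.23 Å at the transition state. The forecast of 2.20 Å for C7-C9 turned out 0.03 Å too short, which counts as a hit.

Now the bond that breaks. Here you find a C8-C2 distance of 1.57 Å at the reactant end of the path and a C8-C2 distance of 2.17 Å at the transition state. The forecast of 2.05 Å for C8-C2 turned out 0.12 Å too short, which counts as a hit.

How far have the bonds come? One definition is needed for that question: by bond order is meant the Wiberg bond order in the IAO basis, by charge the IAO charge, at B3LYP-D3(BJ)/def2-SVP. You read C7-C9 with a bond order of 0.37 at the transition state and C8-C2 with a bond order of 0.41. The half of the ring around C1 has C1-C8 with a bond order of 1.36 and C7-C1 with a bond order of 1.53. The half around C6 has C2-C6 with a bond order of 1.39 and C6-C9 with a bond order of 1.51.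

And the charges on the two carbons of the breaking bond? The calculation places -0.11 e on C8 at the reactant end of the path, then -0.10 e on C8 at the transition state. For the other carbon it places -0.14 e on C2 at the reactant end of the path, then -0.18 e on C2 at the transition state.

Turn now to the motion across the saddle point. C7-C9 makes up 60% of the stretching of the two forming and breaking bonds in the imaginary mode, and C8-C2 makes up 40% of the stretching of the two forming and breaking bonds in the imaginary mode.

What does that come to in progress along each bond? C7-C9 has covered 38% of the way to its product bond order at the transition state, and C8-C2 has covered 57% of the way to its product bond order. On average the two forming and breaking bonds stand at 47% of their change in bond order. As to where the saddle point lies, the blind forecast that the transition state would be central holds: the saddle point is central.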